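Student: What happens when pyridazine meets this alkyne, and what margin do I keep on the barrier of a further step of the same kind?

Tutor: Start with the drawing, `c1c[cH:8][n:9][n:4][cH:6]1.CC(C)[C:1]#[CH:7]>>CC(C)[c:1]1[cH:8]cc[cH:6][cH:7]1.[N:4]#[N:9]`, and with what sits on the reacting atoms. C1 of the alkyne carries an isopropyl group, and its partner C7 is the terminal carbon, with one hydrogen. In pyridazine, C6 and C8 each carry one hydrogen, and each stands next to a ring nitrogen: C6 beside N4, C8 beside N9. N4 and N9 are bonded to each other in the ring.

The step drawn here, read from left to right, is a Diels-Alder reaction of a triazine or pyridazine with an alkyne in which dinitrogen leaves in the same kinetic step. From the saddle point the path followed at this level leads down to the aromatic ring and dinitrogen and passes the bicyclic adduct's geometry without stopping at a minimum.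

Two bonds form, C6-C7 and C8-C1, and these join the two alkyne carbons to the two ring carbons that flank the nitrogen pair. Two bonds break, C6-N4 and N9-C8. N4 and N9 leave as dinitrogen, with a triple bond between them, and the alkyne's C1-C7 triple bond becomes an aromatic ring bond. The other product is isopropylbenzene, whose six-membered ring runs from C1 to C8, through two unlabelled carbons to C6, then to C7 and back to C1.

Each barrier stands above the separated molecules; nothing was optimised in a solvent model: the gas-phase geometries are kept, and the energy in such a model is computed on them as they are; the level is B3LYP-D3(BJ)/def2-SVP throughout, and the kind of energy is electronic. This step's barrier stands at 28.0 kcal/mol in a conductor-like polarizable continuum model of acetonitrile and at 28.3 kcal/mol in the SMD (solvation model based on density) continuum model of acetonitrile; the shift with the change of model is +0.3 kcal/mol. Taking the 208 counted steps of the class together, the shift of the barrier has +0.9 kcal/mol as its median and +0.4 kcal/mol to +1.4 kcal/mol as the span of eight in ten; this step is one of the counted; it lies below that span. As for a further step of this class, add 0.9 kcal/mol to the value in the conductor-like model of acetonitrile, and the result estimates that step's barrier in the SMD model of acetonitrile, plus or minus 0.5 kcal/mol (so far does the span reach from its median); the margin tells how well the one model's barrier can stand in for the other's, nothing on either model's accuracy; the margin of this class is larger than half of its median shift (0.5 kcal/mol against 0.9 kcal/mol): in eight of ten counted steps the barrier shifts the same way, by +0.4 kcal/mol at one end and +1.4 kcal/mol at the other. Worked through for this step, 28.0 kcal/mol plus 0.9 kcal/mol equals 28.9 kcal/mol; in the SMD model of acetonitrile the calculation finds 28.3 kcal/mol; the two lie 0.6 kcal/mol apart, outside the margin; the barrier in the conductor-like model of acetonitrile, left as it is, lies 0.3 kcal/mol from the value computed in the SMD model of acetonitrile: nearer than the rule's estimate.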